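`CC(=O)O/[CH:1]=[CH:2]/[CH:3]=[CH2:7].C[C:9]#[C:4]C#N`

Two bonds have to be made on this board, C7-C4 and C1-C9, and the drawing that asks for them is `CC(=O)O/[CH:1]=[CH:2]/[CH:3]=[CH2:7].C[C:9]#[C:4]C#N>>CC(=O)O[C@@H:1]1[CH:2]=[CH:3][CH2:7][C:4](C#N)=[C:9]1C`. No pair of atoms comes apart altogether; what has to be given up is multiple-bond character. C2-C1 drops to a single bond, C7-C3 drops to a single bond, C3-C2 rises to a double bond, and C4-C9 drops to a double bond. C1 carries the ester oxygen and C7 is the methylene end of the chain, while C4 carries the cyano group and C9 the methyl group. C7 is joined to C4 and C1 to C9, so a ring closes in the product through C1, C2, C3, C7, C4 and C9, six atoms as drawn. As drawn, from left to right, this step is a Diels-Alder reaction with an alkyne as the dienophile. The calculation optimises the saddle point and the minima on both sides at B3LYP-D3(BJ)/def2-SVP, and at the saddle point the reacting atoms form a ring of six atoms.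

Every other level on our list is a single point on those optimised structures. Two things stay open for us. How high does the saddle point stand above the separated molecules at each level? And how far does that number differ from one level to the next? Unless something else is named, an energy here is an electronic energy at B3LYP-D3(BJ)/def2-SVP in the gas phase and a barrier is counted from the separated molecules.

We take the shifts from the geometry's own level, one level at a time, and we begin with B3LYP/6-31G(d). Computed as a single point, from B3LYP-D3(BJ)/def2-SVP to B3LYP/6-31G(d)//B3LYP-D3(BJ)/def2-SVP the barrier, counted from the separated molecules, rises by 9.4 kcal/mol; both barriers are in electronic energy in the gas phase. Next on the board stands B3LYP/def2-SVP, and the dispersion term is the one item that separates its name from the geometry's own level. At B3LYP-D3(BJ)/def2-SVP, in electronic energy, the D3(BJ) dispersion term lowers the barrier, counted from the separated molecules, by 10.4 kcal/mol. Then we write up PBE0-D3(BJ)/def2-SVP. In the calculation, from B3LYP-D3(BJ)/def2-SVP to PBE0-D3(BJ)/def2-SVP//B3LYP-D3(BJ)/def2-SVP the barrier, counted from the separated molecules, falls by 1.2 kcal/mol; both barriers are in electronic energy in the gas phase. Two names remain on the board, ωB97X-D/6-311+G(d,p) and ωB97X-D/def2-SVP. Taking them in that order, from B3LYP-D3(BJ)/def2-SVP to ωB97X-D/6-311+G(d,p)//B3LYP-D3(BJ)/def2-SVP the barrier, counted from the separated molecules, rises by 5.6 kcal/mol; both barriers are in electronic energy in the gas phase, and from B3LYP-D3(BJ)/def2-SVP to ωB97X-D/def2-SVP//B3LYP-D3(BJ)/def2-SVP the barrier, counted from the separated molecules, rises by 4.0 kcal/mol; both barriers are in electronic energy in the gas phase.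

Now the barriers themselves, in the same order of levels, with the geometry's own level at the head of the row. With the saddle point and the minima on both sides kept as optimised at B3LYP-D3(BJ)/def2-SVP, the barrier in electronic energy above the separated molecules in the gas phase comes to 15.9 kcal/mol at B3LYP-D3(BJ)/def2-SVP, 25.3 kcal/mol at B3LYP/6-31G(d), 26.3 kcal/mol at B3LYP/def2-SVP, 14.7 kcal/mol at PBE0-D3(BJ)/def2-SVP, 21.5 kcal/mol at ωB97X-D/6-311+G(d,p) and 19.9 kcal/mol at ωB97X-D/def2-SVP.

Now the two sides of the reaction, each taken as separate, relaxed molecules, along the same row of levels. For the geometry's own level we write down a -60.5 kcal/mol reaction energy between the separate, relaxed molecules of the two sides, in electronic energy at B3LYP-D3(BJ)/def2-SVP in the gas phase. Beside it the calculation places a -52.3 kcal/mol reaction energy between the separate, relaxed molecules of the two sides, in electronic energy at B3LYP/6-31G(d)//B3LYP-D3(BJ)/def2-SVP in the gas phase. The next line holds a -51.1 kcal/mol reaction energy between the separate, relaxed molecules of the two sides, in electronic energy at B3LYP/def2-SVP//B3LYP-D3(BJ)/def2-SVP in the gas phase. Then comes a -70.0 kcal/mol reaction energy between the separate, relaxed molecules of the two sides, in electronic energy at PBE0-D3(BJ)/def2-SVP//B3LYP-D3(BJ)/def2-SVP in the gas phase. The row closes with a -63.1 kcal/mol reaction energy between the separate, relaxed molecules of the two sides, in electronic energy at ωB97X-D/6-311+G(d,p)//B3LYP-D3(BJ)/def2-SVP in the gas phase and a -67.4 kcal/mol reaction energy between the separate, relaxed molecules of the two sides, in electronic energy at ωB97X-D/def2-SVP//B3LYP-D3(BJ)/def2-SVP in the gas phase.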